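Look at what sits on the reacting atoms in `O=[N+]([O-])c1ccc(C[C:7]#[CH:4])cc1.Cl[B:6](Cl)[Cl:5]>>O=[N+]([O-])c1ccc(C/[C:7](=[CH:4]/[Cl:5])[B:6](Cl)Cl)cc1`: C4 is the end carbon of the alkyne and carries one hydrogen, C7 is its inner carbon and carries a methylene group, and B6 carries three chlorine atoms, one of them labelled Cl5. The step drawn here, read from left to right, is a haloboration of an alkyne, boron and the halogen adding to one side over four centres.

What are you looking at on the left? One molecule is `C#CCc1ccc([N+](=O)[O-])cc1`, a benzene ring with two groups at opposite ring positions: a nitro group, and the methylene group that links the ring to the carbon-carbon triple bond. The other is `ClB(Cl)Cl`, boron trichloride.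

And on the right? You find one molecule, `O=[N+]([O-])c1ccc(C/[C:7](=[CH:4]/[Cl:5])[B:6](Cl)Cl)cc1`, which holds every atom of both molecules on the left. Which bonds are new? There are two: C7-B6 forms, and C4-Cl5 forms. Which bond is gone? There is one: B6-Cl5 breaks, so Cl5 passes from boron to carbon. C7-C4, drawn triple on the left, is drawn double on the right.

What surrounds each reacting atom now? C7 has three neighbours: the methylene carbon, B6 and C4. C4 has three as well: C7, Cl5 and its hydrogen. B6 has C7 and two chlorine atoms. Now read the geometry of the double bond as drawn. Cl5 and B6 stand on the same side of it, and the methylene group stands across it from Cl5.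

Electronic energies in the gas phase are used throughout; one set of geometries, optimised at B3LYP-D3(BJ)/def2-SVP, serves both levels; a reaction energy is the difference between the separate, relaxed molecules of the two sides. From B3LYP-D3(BJ)/def2-SVP to B3LYP-D3(BJ)/def2-TZVP this step's reaction energy goes from -20.7 kcal/mol to -17.5 kcal/mol: a shift of +3.2 kcal/mol. In this class, with 87 steps counted, the median shift is +3.3 kcal/mol, with eight of ten between +2.4 kcal/mol and +4.2 kcal/mol; among those counted, this step lies inside that span. On a further step of the class, the class's rule gives that step's reaction energy at B3LYP-D3(BJ)/def2-TZVP as the one at B3LYP-D3(BJ)/def2-SVP plus 3.3 kcal/mol, usually to within 0.9 kcal/mol, that span's farthest reach from its median; that margin is on the change of level alone. On this step: -20.7 kcal/mol plus 3.3 kcal/mol gives -17.4 kcal/mol, where B3LYP-D3(BJ)/def2-TZVP gives -17.5 kcal/mol, 0.1 kcal/mol away, inside the margin; if the 3.3 kcal/mol is left out, the gap comes to 3.2 kcal/mol.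

How often such an estimate holds was counted on some computed cases of the class; for further cases it may hold less often.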